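The trifluoromethyl member and the 3,5-difluorophenyl member of this series are drawn as `[CH2:7]=[N+:6]=[N-:1].FC(F)(F)[C:9]#[N:4]>>FC(F)(F)[C:9]1=[N:4][N:1]=[N:6][CH2:7]1` and `[CH2:7]=[N+:6]=[N-:1].Fc1cc(F)cc([C:9]#[N:4])c1>>Fc1cc(F)cc([C:9]2=[N:4][N:1]=[N:6][CH2:7]2)c1`. Both start from diazomethane, `C=[N+]=[N-]`, and a nitrile: `N#CC(F)(F)F` in the one case, `N#Cc1cc(F)cc(F)c1` in the other. The 1,3-dioxolan-2-yl member and the methoxymethyl member take the same diazomethane, with `N#CC1OCCO1` and `COCC#N` as their nitriles.

The four drawings share one change. Two bonds form, C7-C9 and N1-N4. C7 is the methylene carbon of diazomethane and N1 its terminal nitrogen, while C9 and N4 are the carbon and the nitrogen of the cyano group. The reacting atoms C7, N6, N1, N4 and C9 form a ring of five atoms at the transition state, and the same five atoms make up the ring of the product, `FC(F)(F)[C:9]1=[N:4][N:1]=[N:6][CH2:7]1` for the trifluoromethyl member. C7-N6 drops to a single bond. C9-N4, drawn as a triple bond in the nitrile, stands as a double bond in the product. The formal charges on N6 and N1 of the reactant are absent from the drawn product.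

Only the group on C9 differs. C9 is itself a reacting atom, and it takes up the new bond to C7. The varied group therefore stands directly on a reacting atom and two bonds away from N4. In all four members the atom bonded to C9 is a carbon, and the members part by what that carbon carries. In the trifluoromethyl member it bears three fluorines. In the 1,3-dioxolan-2-yl member it bears two oxygens, both in its ring. In the methoxymethyl member it bears one oxygen and two hydrogens. In the 3,5-difluorophenyl member it is a ring carbon with no fluorine or oxygen on it, and the two fluorines stand on ring carbons that are not bonded to it. Three members thus have electronegative atoms on the carbon next to C9, fluorine in one and oxygen in two. A second grouping runs across the first: the 1,3-dioxolan-2-yl and 3,5-difluorophenyl members hold that carbon in a ring, and the other two hold it outside any ring. Ring size at the transition state and the atoms that take up the new bonds give no grouping, as these are shared by all four.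

Two questions stay open. How high is the barrier for each member? And which other quantity changes from member to member along with it: the reaction energy, a distance at the transition state, or a charge?

Unless something else is named, an energy here is an electronic energy at ωB97M-V/def2-TZVP on geometries from B3LYP-D3(BJ)/def2-SVP in the gas phase and a barrier is counted from the separated molecules. The calculation finds a range of 9.9 kcal/mol between the lowest and the highest value of the barrier in electronic energy above the separated molecules at ωB97M-V/def2-TZVP//B3LYP-D3(BJ)/def2-SVP in the gas phase in the series. In rising order of the barrier in electronic energy above the separated molecules at ωB97M-V/def2-TZVP//B3LYP-D3(BJ)/def2-SVP in the gas phase: the trifluoromethyl member, 10.4 kcal/mol; the 1,3-dioxolan-2-yl member, 16.6 kcal/mol; the methoxymethyl member, 18.0 kcal/mol; the 3,5-difluorophenyl member, 20.3 kcal/mol.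

Does the reaction energy go along with the barrier here? In rising order of the reaction energy in electronic energy between the separate, relaxed molecules of the two sides at ωB97M-V/def2-TZVP//B3LYP-D3(BJ)/def2-SVP in the gas phase: the trifluoromethyl member, -22.9 kcal/mol; the 1,3-dioxolan-2-yl member, -17.7 kcal/mol, and the 3,5-difluorophenyl member, -17.6 kcal/mol, and the methoxymethyl member, -17.0 kcal/mol, about the same.

How far along the path do the structures stand at the saddle point? The bond orders are of Wiberg's kind, in the IAO basis and the charges are IAO charges, at B3LYP-D3(BJ)/def2-SVP. The transition state is early in all four members.

Distances come next, one new bond at a time, starting at the atom that carries the varied group. In rising order of the length of C7-C9 at the transition state: the 1,3-dioxolan-2-yl member, 1.98 Å, and the methoxymethyl member, 1.99 Å, and the trifluoromethyl member, 1.99 Å, about the same; the 3,5-difluorophenyl member, 2.03 Å. What of the new bond between the two nitrogens? The optimised structures carry N1-N4 measuring 2.45 Å at the transition state of the trifluoromethyl member and N1-N4 measuring 2.42 Å at the transition state of the 1,3-dioxolan-2-yl member. The two remaining structures carry N1-N4 measuring 2.39 Å at the transition state of the methoxymethyl member and N1-N4 measuring 2.35 Å at the transition state of the 3,5-difluorophenyl member. Does the N1-N4 distance at the transition state go along with the barrier?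

Among the four members, in every pair that differs in both, the lower barrier in electronic energy above the separated molecules at ωB97M-V/def2-TZVP//B3LYP-D3(BJ)/def2-SVP in the gas phase goes with the longer N1-N4 distance at the transition state; in two further pairs the barrier differs though that distance does not.

Charges on the atoms of the cyano group come next. In rising order of the charge on N4 at the transition state: the 1,3-dioxolan-2-yl member, -0.32 e, and the methoxymethyl member, -0.32 e, and the 3,5-difluorophenyl member, -0.31 e, about the same; the trifluoromethyl member, -0.28 e. At the carbon of that group, the saddle points show C9 with a charge of 0.02 e at the transition state of the trifluoromethyl member and C9 with a charge of 0.04 e at the transition state of the 1,3-dioxolan-2-yl member. The two remaining saddle points show C9 with a charge of 0.06 e at the transition state of the methoxymethyl member and C9 with a charge of 0.08 e at the transition state of the 3,5-difluorophenyl member. Does the charge on C9 at the transition state go along with the barrier?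

Among the four members, in every pair that differs in both, the lower barrier in electronic energy above the separated molecules at ωB97M-V/def2-TZVP//B3LYP-D3(BJ)/def2-SVP in the gas phase goes with the less positive charge on C9 at the transition state; in three further pairs the barrier differs though that charge does not.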